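Start with the drawing: `c1c[c:9]([N:1]=[N+:5]=[N-:8])[n:6]cc1C1CCC1>>c1c[c:9]2[n:1][n:5][n:8][n:6]2cc1C1CCC1`. What sits on the reacting atoms? C9 is a carbon of a six-membered ring, and it carries the azido group, a chain of three nitrogens running N1, N5, N8. Right beside C9 in that ring stands N6, a ring nitrogen with no substituent of its own. The only other group is a cyclobutyl ring, on a ring carbon two bonds away from N6, and the drawing leaves it untouched.

Now compare the two sides. N8, the end of the chain, ends up bonded to N6. Count the new ring in the product and you get five members, fused to the six-membered ring. So which bonds change? One bond has to form, N6-N8, and no bond has to break. C9-N1 and N5-N8 stay in place as bonds, and we come to them at the saddle point.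

As drawn, from left to right, this step is an azide-tetrazole ring closure.

What can you reason out from the structures alone? The forecaster reasoned that the cost would come mainly from bending the azido chain. It reasoned that committing the lone pair of N6 to the new bond should add to that cost. The forecaster expected the new five-membered ring to pay some of this back. The forecaster judged the cyclobutyl group too remote to change the picture. The forecaster assumed that much of the barrier would go into the bending, so N6 and N8 should still stand well apart at the saddle point. The forecaster concluded with one guess for the barrier and one for the N6-N8 distance.

Go to the saddle point. How long is the new bond there? The optimised structure has N6-N8 measuring 1.98 Å at the transition state. The forecast of 2.02 Å for N6-N8 was 0.04 Å too long, which counts as a hit. For comparison, the ring closes with N6-N8 measuring 1.35 Å at the product end of the path. The saddle point itself has a single imaginary frequency of 265i cm-1.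

Now look at the electrons shared between the atoms. Charges are IAO charges and bond orders are Wiberg bond orders in the IAO basis, at B3LYP-D3(BJ)/def2-SVP. How far along is the new bond? N6-N8 has made 36% of its change in bond order at the transition state, with a bond order of 0.45 for N6-N8. And the two bonds we set aside? The same structure shows a bond order of 1.18 for C9-N1 and a bond order of 2.09 for N5-N8. Where does that put the saddle point on the path? This is an early transition state, and the path has a single stage.

So how high is the climb? What follows is electronic energy at ωB97X-D/def2-TZVP on geometries from B3LYP-D3(BJ)/def2-SVP in the gas phase wherever nothing else is named, with each barrier counted from the reactant at its lowest located minimum. The ring closure costs a barrier of 21.6 kcal/mol in electronic energy above the reactant at its lowest located minimum at ωB97X-D/def2-TZVP//B3LYP-D3(BJ)/def2-SVP in the gas phase. The blind forecast of 23.0 kcal/mol for the barrier in electronic energy above the reactant at its lowest located minimum at ωB97X-D/def2-TZVP//B3LYP-D3(BJ)/def2-SVP in the gas phase was 1.4 kcal/mol too high, which counts as a hit.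

What if you wrap the molecule in a continuum? Going from the gas phase to the SMD (solvation model based on density) continuum model of acetonitrile at B3LYP-D3(BJ)/def2-SVP, in electronic energy, lowers the barrier, counted from the reactant at its lowest located minimum, by 2.3 kcal/mol.

One last question for you: where does the step end? It ends with a reaction energy of -3.8 kcal/mol in electronic energy between the separate, relaxed molecules of the two sides at ωB97X-D/def2-TZVP//B3LYP-D3(BJ)/def2-SVP in the gas phase.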